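`CO[CH2:1][CH2:5][S@:6](C)=[O:9]`

Which bonds have to be made and broken among H1, O9, C1, C5 and S6 in `CO[CH2:1][CH2:5][S@:6](C)=[O:9]>>CO[CH:1]=[CH2:5].C[S:6][OH:9]`?

As drawn, from left to right, this step is a sulfoxide syn elimination.

What are the molecules on each side? The reactant `CO[CH2:1][CH2:5][S@:6](C)=[O:9]` is a methyl sulfoxide with a two-carbon chain on S6, running through C5 to C1, and a methoxy group at the end of that chain. The product side holds two molecules: methyl vinyl ether `[CH2:5]=[CH:1]OC` and methanesulfenic acid `C[S:6][OH:9]`, in which O9 and H1 make up a hydroxyl group on S6.

Which bonds are new and which are gone? H1-O9 forms, and it is the one new bond drawn. H1-C1 breaks, and C5-S6 breaks. C1-C5 rises to a double bond, and S6-O9 drops to a single bond.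

What sits at the reacting atoms? The methoxy group stands on C1, the carbon that gives up H1. C5 is a methylene carbon in the reactant and the terminal carbon of the ether's double bond on the product side. S6 is drawn as a stereocentre in the reactant, and the acid has none drawn.

A single level serves throughout, B3LYP-D3(BJ)/def2-SVP in the gas phase, for geometries and harmonic frequencies too; in this class one molecule becomes two; for both reaction energies the reactant side's energy is taken off the product side's: a difference between the separate, relaxed molecules of the two sides.

The correction of this step is -2.4 kcal/mol: its reaction energy is 6.1 kcal/mol in electronic energy and 3.7 kcal/mol with zero-point energy.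

The correction is a change in zero-point energy, the energy that every vibration keeps even at absolute zero: one molecule ends as two, so some vibrations have turned into free motion, and the product side holds less zero-point energy.

Across all classes, over 8,144 computed steps in which one molecule becomes two (none larger than 24 non-hydrogen atoms), the median of the corrections is -3.8 kcal/mol and four in five fall between -5.0 kcal/mol and -2.4 kcal/mol; for any such step of a class not counted here: take 3.8 kcal/mol off its electronic reaction energy; margin 1.4 kcal/mol.

Narrowed to this class (93 counted steps) the median correction is -2.9 kcal/mol and four in five fall between -3.2 kcal/mol and -2.5 kcal/mol; this step lies over that range.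

The finer rule puts the reaction energy with zero-point energy of a further step of the class at its electronic reaction energy less 2.9 kcal/mol, margin 0.4 kcal/mol (how far that range reaches from its median); both margins are on the correction between the two kinds of energy, neither on the level's own error.

On this step, by the count of molecules alone, 6.1 kcal/mol less 3.8 kcal/mol gives 2.3 kcal/mol, 1.4 kcal/mol from the computed 3.7 kcal/mol: inside the count's margin of 1.4 kcal/mol.

The class's rule, worked likewise: 6.1 kcal/mol less 2.9 kcal/mol gives 3.2 kcal/mol, 0.5 kcal/mol from the computed 3.7 kcal/mol, outside the class's margin of 0.4 kcal/mol; on this step the class's rule is the closer of the two. Oxidised sulfur needs a larger basis than def2-SVP. For steps of this kind the more reliable ωB97M-V/def2-TZVP puts the electronic reaction energy about 6 kcal/mol higher than B3LYP-D3(BJ)/def2-SVP does, which would make it about +12 kcal/mol for this step.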